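`[CH3:6][OH:1].CC(C)(c1cccc(F)c1)[CH:7]=[O:9]>>[CH2:6]=[O:1].CC(C)(c1cccc(F)c1)[CH2:7][OH:9]`

`[CH3:6][OH:1].CC(C)(c1ccccn1)[CH:7]=[O:9]>>[CH2:6]=[O:1].CC(C)(c1ccccn1)[CH2:7][OH:9]`

The two reactions drawn here belong to one class: read from left to right, each is an uncatalysed transfer of two hydrogens from an alcohol to a carbonyl group.

Same in the 3-fluorophenyl member and the 2-pyridyl member: the alcohol is methanol, with carbon C6, oxygen O1 and, among its hydrogens, H6 on C6 and H1 on O1. The partner is an aldehyde in each case, with C7 double-bonded to O9. C7 carries one hydrogen of its own and is joined to a quaternary carbon that also bears two methyl groups and an aromatic ring. Two bonds form, H6-C7 and H1-O9, and two break, H6-C6 and O1-H1. C6-O1 rises to a double bond and C7-O9 drops to a single bond. The one changed group is that aromatic ring. In the 3-fluorophenyl member it is a benzene ring with fluorine meta to the ring carbon bonded to the quaternary carbon. In the 2-pyridyl member it is a pyridine ring, attached through the carbon next to the ring nitrogen. Neither ring sits on C7: each is bonded to the quaternary carbon next to C7, with the fluorine or the ring nitrogen further off still. Each member gives formaldehyde from C6 and O1, plus a primary alcohol in which C7 carries the former H6 and O9 carries the former H1.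

Each structure is the one optimised in the gas phase, and the solvent model is laid on it by a single point; either member's barrier starts from the separated molecules; which barrier is the lower is said only for gaps over 1.0 kcal/mol; electronic energy and the level B3LYP-D3(BJ)/def2-SVP hold for every barrier here.

In the gas phase the barrier is 21.6 kcal/mol for the 3-fluorophenyl member and 19.7 kcal/mol for the 2-pyridyl member: the 2-pyridyl member has the lower one, by 1.9 kcal/mol.

The barriers in a conductor-like polarizable continuum model of toluene are 22.9 kcal/mol for the 3-fluorophenyl member and 21.3 kcal/mol for the 2-pyridyl member: the two lie 1.6 kcal/mol apart, and the 2-pyridyl member has the lower barrier.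

With the change of medium the 3-fluorophenyl member's barrier moves by +1.3 kcal/mol and the 2-pyridyl member's by +1.6 kcal/mol: the gap (the 2-pyridyl member's barrier less the 3-fluorophenyl member's) goes from -1.9 kcal/mol to -1.6 kcal/mol and so moves by 0.3 kcal/mol.

Across 250 counted pairs of 226 reactions in this class, a gap moves by 0.2 kcal/mol in the median where a barrier moves by 1.4 kcal/mol (sizes alone), and by 0.5 kcal/mol or less in eight pairs of ten; where the gap is called in the gas phase, in 136 pairs, the order holds in the conductor-like model of toluene in 121, turns in none and is too close to call in 15; this pair is among those counted.

With a further pair of the class in view, the gap in the gas phase carries over to the conductor-like model of toluene as it is, within 0.5 kcal/mol in eight cases of ten; a single barrier is another matter: its median move, 1.4 kcal/mol, is at least twice the gap's, 0.2 kcal/mol; these numbers leave aside how near the continuum model comes to the truth.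

This pair's own move of the gap, 0.3 kcal/mol, lies within the 0.5 kcal/mol of eight in ten; the 2-pyridyl member has the lower barrier in the gas phase and in the conductor-like model of toluene alike: the order holds.

How often such an estimate holds was counted on some computed cases of the class; for further cases it may hold less often.

The gas-phase barriers are better taken from ωB97M-V/def2-TZVP, which on the same geometries gives 30.6 kcal/mol for the 3-fluorophenyl member and 28.7 kcal/mol for the 2-pyridyl member.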